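`C[Si](C)(C)/[CH:8]=[CH:9]/[CH:7]=[CH2:5].N#C[C:2]#[CH:3]>>C[Si](C)(C)[C@@H:8]1[CH:9]=[CH:7][CH2:5][CH:3]=[C:2]1C#N`

`CC(C)(C)/[CH:8]=[CH:9]/[CH:7]=[CH2:5].N#C[C:2]#[CH:3]>>CC(C)(C)[C@@H:8]1[CH:9]=[CH:7][CH2:5][CH:3]=[C:2]1C#N`

Read from left to right, both reactions drawn here are of one class: each is a Diels-Alder reaction with an alkyne as the dienophile.

One group separates the two drawings: the trimethylsilyl member carries a trimethylsilyl group on C8, and the tert-butyl member carries a tert-butyl group on that same atom. In the first case silicon is bonded to C8; in the second, a quaternary carbon. C8 gains a bond in the reaction, so the changed group sits directly on a reacting atom.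

The rest is common to both members. The diene is an open chain of four carbons, running C5, C7, C9, C8, with C5 as its methylene end. The partner is an alkyne, with the triple bond between C2 and C3, a cyano group on C2 and a hydrogen on C3.

Two new bonds form: C5-C3 and C8-C2. No bond breaks outright. C5-C7 drops to a single bond, C9-C8 drops to a single bond, C7-C9 rises to a double bond, and C3-C2 drops to a double bond.

Each product is a six-membered carbon ring, closed through C8, C9, C7, C5, C3 and C2. The cyano group stays on C2, right beside C8, which is now a stereocentre holding the changed group and one hydrogen.

The numbers compared are electronic energies in the gas phase; the geometries come from B3LYP-D3(BJ)/def2-SVP for both levels; the two barriers have the same kind of zero: the separated molecules; no lower barrier is named where the two lie within 1.0 kcal/mol.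

At B3LYP-D3(BJ)/def2-SVP, the trimethylsilyl member has a barrier of 11.2 kcal/mol and the tert-butyl member one of 12.9 kcal/mol: the trimethylsilyl member has the lower barrier, by 1.7 kcal/mol.

The trimethylsilyl member comes to a barrier of 14.5 kcal/mol at B3LYP-D3(BJ)/def2-TZVP, the tert-butyl member to one of 15.9 kcal/mol: the trimethylsilyl member has the lower barrier, by 1.4 kcal/mol.

The change from B3LYP-D3(BJ)/def2-SVP to B3LYP-D3(BJ)/def2-TZVP moves the trimethylsilyl member's barrier by +3.3 kcal/mol and the tert-butyl member's by +3.0 kcal/mol; with its sign, as the tert-butyl member's barrier less the trimethylsilyl member's, the gap reads +1.7 kcal/mol and then +1.4 kcal/mol: a move of 0.3 kcal/mol.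

For the 97 pairs counted in this class, which 133 reactions make up, 2.6 kcal/mol is the median size of a barrier's move and 0.2 kcal/mol that of a gap's; eight of ten gaps move by 0.5 kcal/mol or less; where the gap is called at B3LYP-D3(BJ)/def2-SVP, in 62 pairs, the order holds at B3LYP-D3(BJ)/def2-TZVP in 56, turns in none and is too close to call in 6; this pair is one of those counted.

With a further pair of the class in view, the gap at B3LYP-D3(BJ)/def2-TZVP is usually found within 0.5 kcal/mol of the gap at B3LYP-D3(BJ)/def2-SVP; against a gap's 0.2 kcal/mol, a barrier's own median move is 2.6 kcal/mol: twice as much or more; these numbers are on the change of level alone, not on how true either level is.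

With 0.3 kcal/mol, the move of this pair's gap lies within the allowance of 0.5 kcal/mol; and the order stands: the lower barrier is the trimethylsilyl member's at B3LYP-D3(BJ)/def2-SVP and at B3LYP-D3(BJ)/def2-TZVP.

How often such an estimate holds was counted on some computed cases of the class; for further cases it may hold less often.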